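`CC(C)(C)O[C:9]1=[C:4](C)[CH2:7][N:2]=[N:6][CH2:5]1`

The ring of the reactant carries two substituents, and both stand on its carbon-carbon double bond: a tert-butoxy group on C9 and a methyl group on C4. Next to these carbons lie the two ring methylene carbons, C5 and C7, and each of them is bonded to one nitrogen of the nitrogen-nitrogen double bond, C5 to N6 and C7 to N2. The reaction as drawn is `CC(C)(C)O[C:9]1=[C:4](C)[CH2:7][N:2]=[N:6][CH2:5]1>>CC(C)(C)O[C:9]([C:4](C)=[CH2:7])=[CH2:5].[N:6]#[N:2]`. As drawn, from left to right, this step is a retro-Diels-Alder loss of dinitrogen from a 3,6-dihydropyridazine to a diene. Reading the drawn structures, C5-N6 and C7-N2 break, C5-C9 and C4-C7 rise to double bonds, C9-C4 drops to a single bond, and N2-N6 rises to a triple bond.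

The forecaster pictured both carbon-nitrogen bonds stretching more or less symmetrically. The tert-butoxy group on C9 should push electron density toward the departing nitrogen fragment, and the methyl group on C4 should act weakly in the same direction. Both groups should lower the barrier a little relative to the bare ring. The forecaster reasoned that dinitrogen would be an exceptionally good leaving fragment. The forecaster expected the reaction to run downhill. It reasoned that the new triple bond, the conjugated diene and the free small molecule would outweigh the loss of two weak carbon-nitrogen single bonds.

How high, then, is the climb? For the numbers that follow, barriers are counted from the reactant at its lowest located minimum; unless something else is named they are given in electronic energy, in the gas phase, at ωB97M-V/def2-TZVP//B3LYP-D3(BJ)/def2-SVP. The calculation finds a 13.9 kcal/mol barrier in electronic energy above the reactant at its lowest located minimum at ωB97M-V/def2-TZVP//B3LYP-D3(BJ)/def2-SVP in the gas phase. The blind forecast of 31.0 kcal/mol for the barrier in electronic energy above the reactant at its lowest located minimum at ωB97M-V/def2-TZVP//B3LYP-D3(BJ)/def2-SVP in the gas phase came out 17.1 kcal/mol too high. A second starting point gives a 13.9 kcal/mol barrier in electronic energy above the minimum at the reactant end of the path at ωB97M-V/def2-TZVP//B3LYP-D3(BJ)/def2-SVP in the gas phase.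

The same saddle point can also be viewed through other functionals and basis sets. On the geometries optimised at B3LYP-D3(BJ)/def2-SVP, the saddle point's and those of the minima on both sides, the barrier in electronic energy above the reactant at its lowest located minimum in the gas phase comes to 11.1 kcal/mol at B3LYP-D3(BJ)/def2-SVP, 10.1 kcal/mol at B3LYP/6-31G(d), 9.4 kcal/mol at B3LYP-D3(BJ)/def2-TZVP, 14.9 kcal/mol at ωB97X-D/def2-TZVP and 13.9 kcal/mol at ωB97M-V/def2-TZVP. Taking the geometry's own level as the reference, in electronic energy in the gas phase, the change from B3LYP-D3(BJ)/def2-SVP to B3LYP/6-31G(d)//B3LYP-D3(BJ)/def2-SVP moves the barrier, counted from the reactant at its lowest located minimum, by 1.0 kcal/mol, which counts as about the same. A further comparison is this one: in electronic energy in the gas phase, the change from B3LYP-D3(BJ)/def2-SVP to B3LYP-D3(BJ)/def2-TZVP//B3LYP-D3(BJ)/def2-SVP lowers the barrier, counted from the reactant at its lowest located minimum, by 1.7 kcal/mol. The third comparison concerns a different functional, where in electronic energy in the gas phase, the change from B3LYP-D3(BJ)/def2-SVP to ωB97X-D/def2-TZVP//B3LYP-D3(BJ)/def2-SVP raises the barrier, counted from the reactant at its lowest located minimum, by 3.8 kcal/mol.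

Four continuum treatments come last. Going from the gas phase to a conductor-like polarizable continuum model of toluene at B3LYP-D3(BJ)/def2-SVP, in electronic energy, raises the barrier, counted from the reactant at its lowest located minimum, by 1.2 kcal/mol, and going from the gas phase to the SMD (solvation model based on density) continuum model of toluene at B3LYP-D3(BJ)/def2-SVP, in electronic energy, raises the barrier, counted from the reactant at its lowest located minimum, by 1.7 kcal/mol. For the other medium, going from the gas phase to a conductor-like polarizable continuum model of acetonitrile at B3LYP-D3(BJ)/def2-SVP, in electronic energy, raises the barrier, counted from the reactant at its lowest located minimum, by 2.2 kcal/mol, and going from the gas phase to the SMD (solvation model based on density) continuum model of acetonitrile at B3LYP-D3(BJ)/def2-SVP, in electronic energy, raises the barrier, counted from the reactant at its lowest located minimum, by 3.0 kcal/mol.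

The step leads on to the diene and dinitrogen. The path has a reaction energy in electronic energy between the minima at the two ends of the path at ωB97M-V/def2-TZVP//B3LYP-D3(BJ)/def2-SVP in the gas phase that comes to -35.8 kcal/mol. Its ends also show a reaction energy in electronic energy between the minima at the two ends of the path at B3LYP-D3(BJ)/def2-SVP in the gas phase that comes to -30.7 kcal/mol. The separate molecules have a reaction energy in electronic energy between the separate, relaxed molecules of the two sides at ωB97M-V/def2-TZVP//B3LYP-D3(BJ)/def2-SVP in the gas phase that comes to -35.9 kcal/mol. The blind forecast of -46.0 kcal/mol for the reaction energy in electronic energy between the separate, relaxed molecules of the two sides at ωB97M-V/def2-TZVP//B3LYP-D3(BJ)/def2-SVP in the gas phase came out 10.1 kcal/mol too low.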